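Put yourself in the forecaster's chair, class. What could it see? It saw the structures, the bonds that change, the level, the medium and what was asked. And what could it not see? Any number from the calculation. Here is the reaction as drawn, so you can look at what it looked at: `c12c([nH]cc1CN1[C@@H]([C@H]([C@H](C1)O)O)CO)c(nc[n:2]2)O.[CH3:6][Cl:1]>>c1(nc[n+:2](c2c1[nH]cc2CN1[C@@H]([C@H]([C@H](C1)O)O)CO)[CH3:6])O.[Cl-:1]`

Read it from left to right. In the reactants, N2 is a ring nitrogen with no methyl group on it, and C6 carries Cl1. In the product, N2 bears the methyl group and a formal positive charge, and chloride stands as an anion. N2-C6 forms and C6-Cl1 breaks. Call the partner with the rings the substrate.

What happens here is a substitution of halide by a pyridine-type ring nitrogen.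

How high should this barrier be? The forecaster reasoned that N2 would attack C6 from behind and expel chloride. It argued that two neutral partners would become a cation and an anion, and that only their mutual attraction and nearby donors would help. The forecaster expected a high barrier from this. The forecaster judged that the second ring nitrogen and the oxygen-bearing carbon would pull electron density away from N2, and that the fused pyrrole ring and the hydroxyl group would push some back. A large molecule should spread the positive charge well. The side-chain hydroxyl groups might curl toward the departing chloride, but the forecaster thought this help would be limited. The forecaster concluded that the barrier should be close to that of a simple azine reacting with chloromethane. What of the geometry? The forecaster reasoned that much of the cleavage of C6-Cl1 should be done at the transition state. It expected N2-C6 to be still longer there than in the product.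

Now open the calculation. The neural network potential OrbMol v2 gave both geometries and energies. Barriers count from the complex of the two partners, in gas-phase electronic energy, save where noted.

So how high is the climb? The calculation gives a barrier that comes to 30.0 kcal/mol. The blind guess of 29.0 kcal/mol for the barrier lay 1.0 kcal/mol too low. The path was traced from one initial conformer.

Next, look at the bonds themselves. Bond orders (Wiberg) and charges were taken from GFN2-xTB. How far have the two bonds changed at the transition state? The computed structure has an N2-C6 bond order of 0.40 at the saddle beside a C6-Cl1 bond order of 0.50. And where does the charge go? The substrate has given up charge at the transition state, and the chloromethane has taken up charge at the saddle point.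

Turn now to the distances, and take N2-C6 for a moment. You find N2-C6 of length 1.48 Å at the path's end and N2-C6 measuring 1.96 Å at the saddle point. The forecast of 1.98 Å for N2-C6 lay 0.02 Å too long.

The bond to chlorine comes next, with C6-Cl1 measuring 1.79 Å at the reactant end and C6-Cl1 measuring 2.33 Å in the transition structure. The guess of 2.35 Å for C6-Cl1 lay 0.02 Å too long. The potential aims to copy ωB97M-V with def2-TZVPD.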